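The forecaster thought at once of a radical and a double bond. The reaction as drawn is `CN1CCN(C(=O)c2ccc(Nc3nc(N[C@H]4CCCN(C(=O)[CH:8]=[CH2:6])C4)c4nc[nH]c4n3)cc2)CC1.C1CC[CH:1]CC1>>CN1CCN(C(=O)c2ccc(Nc3nc(N[C@H]4CCCN(C(=O)[CH:8][CH2:6][CH:1]5CCCCC5)C4)c4nc[nH]c4n3)cc2)CC1`. In kind, the step is an addition of a carbon radical to the methylene end of an alkene that bears a carbonyl group. One new bond is drawn, C6-C1, and C6-C8 drops to a single bond. C8 sits next to the amide carbonyl group, and C1 is the radical carbon of the cyclohexyl radical. A neural network potential, OrbMol v2, did the calculation.

Where should the new bond form? The forecaster reasoned that attack at C6 would be easy, at the unsubstituted end of the alkene. It expected the unpaired electron on C8 to gain delocalisation into the carbonyl group.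

How long should the forming bond be at the saddle point? The forecaster argued that a carbon-carbon sigma bond replacing a pi bond would make the step strongly exothermic. The forecaster concluded that the transition state should be early, so the forming bond should be long.

And how high should the barrier be? The forecaster judged the cyclohexyl radical to be a nucleophilic partner. It expected the acrylamide group to act as an electron-poor alkene, and it expected polar matching to help. The forecaster assumed that this help would be moderate because the amide nitrogen would donate into the carbonyl group. The forecaster reasoned that electronic energy would exclude zero-point and entropy penalties. Intrinsic barriers should be low here, and polar assistance and dispersion attraction should lower this one further. Even so, the barrier should stay clearly positive above the separated molecules.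

Now the forming bond. The calculation places C6-C1 at 2.35 Å at the transition state. The forecast of 2.32 Å for C6-C1 is 0.03 Å shorter than the calculated value and counts as a hit. Beside it stands C6-C1 at 1.54 Å at the product end of the path. Three pictures of the other changing bond give C6-C8 at 1.32 Å at the reactant end of the path, C6-C8 at 1.35 Å at the transition state and C6-C8 at 1.48 Å at the product end of the path.

What remains is the energy. In what comes next, the measure is electronic energy in the gas phase, the zero the separated molecules, save where noted. The balance of the whole step is a reaction energy that comes to -39.5 kcal/mol between the separate, relaxed molecules of the two sides. Only one starting conformer was followed. A class correction from DFT has the separated reactants raised by four tenths of a kcal/mol.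

How high is the barrier? The saddle point shows a 3.9 kcal/mol barrier above the complex of the two partners. Counted from the complex of the two partners the barrier is 9.9 kcal/mol higher than counted from the separated molecules. That leaves a -6.0 kcal/mol barrier above the separated molecules. The blind forecast of 4.0 kcal/mol for the barrier above the separated molecules lies 10.0 kcal/mol over the calculated value. Counted from the separated molecules this barrier is negative: the two first bind to the complex, and the saddle point still lies below where they started. The potential learned from ωB97M-V/def2-TZVPD.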